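`C[c:2]1[n:8][n:6](-c2cccc(Cl)c2)[c:1](=O)[o:3]1>>C[C:2]#[N+:8][N-:6]c1cccc(Cl)c1.O=[C:1]=[O:3]`

`C[Si](C)(C)C[n:6]1[n:8][c:2](C)[o:3][c:1]1=O>>C[Si](C)(C)C[N-:6][N+:8]#[C:2]C.O=[C:1]=[O:3]`

The two reactions shown share their class: either one, taken from left to right as drawn, is a loss of carbon dioxide from a 1,3,4-oxadiazol-2(3H)-one to a nitrile imine.

Both reactions share a ring of five atoms, C1, O3, C2, N8 and N6, in which C1 carries a carbonyl oxygen and C2 a methyl group. That ring compound is the whole left-hand side of each reaction. The right-hand side holds two molecules: carbon dioxide, built from C1, O3 and the carbonyl oxygen, and an open chain running from the methyl-bearing C2 through N8 to N6. C2-O3 and N6-C1 break, which opens the ring at two places. C1-O3 rises to a double bond. C2-N8, drawn as a double bond in the ring, is a triple bond on the right-hand side. The chain carries formal charges, plus on N8 and minus on N6, where the ring has none. The one group that is changed stands directly on N6, an atom whose bond to C1 breaks. In the 3-chlorophenyl member a ring carbon of that group is bonded to N6, and the chlorine sits further off. In the (trimethylsilyl)methyl member a methylene carbon is bonded to N6, and the silicon sits next to that carbon. On the left-hand side the group stands on a ring atom, on the right-hand side on the end of the chain.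

The structures of reactants and products were optimised once, at B3LYP-D3(BJ)/def2-SVP, and their harmonic frequencies come from that level too; the reaction energies compared come from the single level B3LYP-D3(BJ)/def2-SVP, for the gas phase; two reaction energies within 1.0 kcal/mol of each other are too close to call; otherwise the more negative one is named as the lower; a reaction energy is, for both members, the difference between the separate, relaxed molecules of the two sides, left-hand side subtracted from right-hand side; in the free energies the temperature is 298.15 K and each molecule is an ideal gas at 1 atm; one molecule ends as two in both reactions: translation and rotation are gained at the cost of vibration, a gain of entropy that the free energy counts and the electronic energy does not.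

The 3-chlorophenyl member has a reaction energy of 44.0 kcal/mol in electronic energy, the (trimethylsilyl)methyl member one of 50.4 kcal/mol: the 3-chlorophenyl member is lower in reaction energy by 6.4 kcal/mol.

In free energy the reaction energy of the 3-chlorophenyl member is 27.3 kcal/mol and that of the (trimethylsilyl)methyl member 34.0 kcal/mol, so that the 3-chlorophenyl member lies 6.7 kcal/mol lower.

Run the (trimethylsilyl)methyl member's reaction forwards and the 3-chlorophenyl member's backwards, on paper: the energy of that exchange is the (trimethylsilyl)methyl member's reaction energy less the 3-chlorophenyl member's.

The shifts from electronic energy to free energy are -16.7 kcal/mol (the 3-chlorophenyl member) and -16.4 kcal/mol (the (trimethylsilyl)methyl member); the difference between the two changes by 0.3 kcal/mol, from +6.4 kcal/mol to +6.7 kcal/mol.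

For 86 pairs from 41 reactions of the class, one reaction energy shifts by 16.4 kcal/mol and a pair's difference by 0.3 kcal/mol (median sizes); in eight pairs out of ten the difference changes by 0.7 kcal/mol at most; 49 pairs can be ranked in electronic energy, and in free energy the ranking is unchanged in 44, reversed in none and lost, as too close, in 5; this pair is part of that count.

In the case of one more pair from this class, the difference in electronic energy is kept as the estimate in free energy, with 0.7 kcal/mol either way covering eight cases out of ten; the ranking is kept in 44 of 49 ranked pairs; single reaction energies are shifted at least twice as much, 16.4 kcal/mol against 0.3 kcal/mol in the median; what is measured is the change of the kind of energy, not the error of the harmonic treatment.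

This pair's own difference changes by 0.3 kcal/mol between the two settings, within the rule's 0.7 kcal/mol; and the 3-chlorophenyl member keeps the lower reaction energy from electronic energy to free energy.

How often such an estimate holds was counted on some computed cases of the class; for further cases it may hold less often.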